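Start with what the drawings show and nothing beyond them. In `N#CC[C:5]#[N+:4][S-:6]` the chain runs from C5 through N4 to S6; C5 carries a cyanomethyl group and S6 carries nothing. In `COC(=O)[C:9](SC)=[CH2:3]` C9 carries both the ester group and the methylthio group, and C3 is the bare methylene end of the double bond.

What has to be known next is which end meets which, and the drawings allow two answers. On the path named substituted carbon at carbon, C5-C9 forms and S6-C3 forms, giving `COC(=O)[C@:9]1(SC)[CH2:3][S:6][N:4]=[C:5]1CC#N`. On the path named substituted carbon at sulfur, C5-C3 forms and S6-C9 forms, giving `COC(=O)[C@@:9]1(SC)[CH2:3][C:5](CC#N)=[N:4][S:6]1`. On both, C9-C3 drops to a single bond and C5-N4 drops from a triple to a double bond.

What can be argued from the structures alone? The forecaster reasoned that the ester group on C9 would pull the alkene's empty orbital toward C3. It reasoned that the dipole's filled orbital would sit more heavily on sulfur, and that this electronic pairing would put S6 on C3 and C5 on C9. The forecaster assumed that the methylthio group would mute that preference by pushing electron density back into the alkene. It reasoned that C5 with its cyanomethyl arm would be forced onto C9 across a short, stiff carbon-carbon bond. It expected that a bare sulfur with its long bond would sit on C9 with less trouble, and that the small methylene C3 would meet C5. The forecaster judged that the electronic factor would reduce this advantage and would not reverse it. The forecaster expected that the substituted carbon at sulfur path would have the lower barrier. It guessed a figure for the gap as well.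

The level is ωB97M-V/def2-TZVP//B3LYP-D3(BJ)/def2-SVP in the gas phase and the energies are given in electronic energy, unless something else is named; a barrier is counted from the separated molecules. On the order of the two paths, the blind forecast that the substituted carbon at sulfur path would have the lower barrier does not hold: the barrier in electronic energy above the separated molecules at ωB97M-V/def2-TZVP//B3LYP-D3(BJ)/def2-SVP in the gas phase on the substituted carbon at carbon path, -2.1 kcal/mol, is lower than that on the substituted carbon at sulfur path, 1.8 kcal/mol. The blind forecast of 2.0 kcal/mol for the gap by which the substituted carbon at sulfur path would lie below the other, both barriers taken in electronic energy above the separated molecules at ωB97M-V/def2-TZVP//B3LYP-D3(BJ)/def2-SVP in the gas phase, came out 5.9 kcal/mol too large.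

How far apart are the new partners at the two saddle points? The path with C5 on C9 shows 2.32 Å for C5-C9 and 2.54 Å for S6-C3 at the transition state of the substituted carbon at carbon path. The path with C5 on C3 shows 2.24 Å for C5-C3 and 3.22 Å for S6-C9 at the transition state of the substituted carbon at sulfur path.

How do the two barriers stand against one another? The substituted carbon at carbon path is favoured over the substituted carbon at sulfur path, of the paths computed. In the calculation, the barrier in electronic energy above the separated molecules at ωB97M-V/def2-TZVP//B3LYP-D3(BJ)/def2-SVP in the gas phase of the substituted carbon at carbon path lies 3.9 kcal/mol below that of the substituted carbon at sulfur path. A second look comes from the method used for the geometries, and there the barrier in electronic energy above the separated molecules at B3LYP-D3(BJ)/def2-SVP in the gas phase on the substituted carbon at sulfur path, -5.5 kcal/mol, is higher than that on the substituted carbon at carbon path, -6.9 kcal/mol.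

Could the products tell the paths apart? For the two ring products the calculation has it that the reaction energy in electronic energy between the separate, relaxed molecules of the two sides at ωB97M-V/def2-TZVP//B3LYP-D3(BJ)/def2-SVP in the gas phase on the substituted carbon at carbon path, -57.1 kcal/mol, is higher than that on the substituted carbon at sulfur path, -58.5 kcal/mol.

What has to be known now is how much bonding each saddle point already holds, and for that a measure is needed: the bond orders are of Wiberg's kind, in the IAO basis, at B3LYP-D3(BJ)/def2-SVP. How far along each path do the saddle points stand? Along the computed paths, the transition state is early in both paths. Are the two new bonds of a saddle point formed evenly? For the optimised structures, the synchronicity at the transition state of the substituted carbon at carbon path, 0.81, is larger than that at the transition state of the substituted carbon at sulfur path, 0.65. And the bond orders themselves? At the two saddle points, the mean share of their change in bond order that the two forming bonds have made at the transition state of the substituted carbon at sulfur path, 19%, is smaller than that at the transition state of the substituted carbon at carbon path, 30%.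

Does the barrier go along with that share of bond order?

In this pair the lower barrier in electronic energy above the separated molecules at ωB97M-V/def2-TZVP//B3LYP-D3(BJ)/def2-SVP in the gas phase goes with the larger mean share of their change in bond order that the two forming bonds have made at the transition state.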